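The bonds to be made in `C1CC1[C:5]#[N+:4][O-:3].C[C:6]#[CH:1]>>C[c:6]1[o:3][n:4][c:5](C2CC2)[cH:1]1` are C5-C1 and O3-C6. The step drawn here, read from left to right, is a 1,3-dipolar cycloaddition of a nitrile oxide to an alkyne. On the left stand two molecules. One is the nitrile oxide `[O-:3][N+:4]#[C:5]C1CC1`: a cyclopropyl ring hangs on C5, C5 is triple-bonded to N4, and N4, with a formal plus charge, carries O3, with a formal minus charge. The other is propyne, `[CH:1]#[C:6]C`, in which C1 is the alkyne end with its one hydrogen and C6 bears the methyl group. On the right stands one molecule, the isoxazole `C[c:6]1[cH:1][c:5](C2CC2)[n:4][o:3]1`. Its five-membered ring runs O3, N4, C5, C1, C6 and back to O3, and the molecule carries no formal charges. Both triple bonds of the left side are gone; the two atom pairs that held them are now ring bonds. Reaction energies are differences between the separate, relaxed molecules of the two sides; one set of geometries, optimised at B3LYP-D3(BJ)/def2-SVP, serves both levels; electronic energies in the gas phase are used throughout. At M06-2X/def2-TZVP this step's reaction energy is -80.6 kcal/mol; at ωB97M-V/def2-TZVP it is -85.4 kcal/mol, a shift of -4.8 kcal/mol. In this class, with 231 steps counted, the shift has a median of -4.8 kcal/mol, eight of ten from -5.4 kcal/mol to -3.9 kcal/mol; this step is among those counted and lies inside that span. As to a further step of the class, take 4.8 kcal/mol off its reaction energy at M06-2X/def2-TZVP to estimate the one at ωB97M-V/def2-TZVP, give or take 0.9 kcal/mol, that span's farthest reach from its median; what the margin covers is the shift's spread among the counted steps, not the error of either level. On this step -80.6 kcal/mol less 4.8 kcal/mol gives -85.4 kcal/mol, which is the value computed at ωB97M-V/def2-TZVP to the tenth.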